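`C=C/[CH:2]=[CH:9]\[CH:3]=[CH:6]/[CH2:7]c1ccc([N+](=O)[O-])cc1`

Two bonds to hydrogen are the job here, H7-C2 to be made and H7-C7 to be broken: `C=C/[CH:2]=[CH:9]\[CH:3]=[CH:6]/[CH2:7]c1ccc([N+](=O)[O-])cc1>>C=C[CH2:2]/[CH:9]=[CH:3]\[CH:6]=[CH:7]\c1ccc([N+](=O)[O-])cc1`. The step drawn here, read from left to right, is a [1,5]-sigmatropic hydrogen shift.

The starting material is an open carbon chain with three double bonds in a row, each separated from the next by one single bond. Reading along the chain, an unlabelled vinyl group sits on C2, C2 is double-bonded to C9, C9 is singly bonded to C3, C3 is double-bonded to C6, and C6 is singly bonded to C7. Both labelled double bonds are drawn cis. C7 is a benzylic methylene: it bears H7, a second hydrogen, C6 and a para-nitrophenyl ring. The nitro group is drawn with a plus charge on nitrogen and a minus charge on one oxygen, and the molecule as a whole is neutral. C2 bears one hydrogen and the vinyl group. C9, C3 and C6 each bear one hydrogen and no substituent.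

H7 leaves C7 and ends up on C2: H7-C7 breaks and H7-C2 forms. The carbon chain between those two atoms changes as well. C7-C6 rises to a double bond, C6-C3 drops to a single bond, C3-C9 rises to a double bond, and C9-C2 drops to a single bond.

What is new in the product is a methylene at C2, standing between the vinyl group and C9, and a pair of double bonds in new places. C7 now bears one hydrogen, and the nitrophenyl ring is joined to the new C6-C7 double bond, drawn trans. The new C3-C9 double bond is drawn cis.

In this class one molecule passes through the saddle point; level, geometries and harmonic frequencies: B3LYP-D3(BJ)/def2-SVP; an ideal gas, 298.15 K, 1 atm; barriers count from the reactant at its lowest located minimum. The Gibbs free energy of activation is the electronic barrier plus the changes in zero-point energy and thermal enthalpy, plus the entropy term, which is minus the temperature times the change in entropy. This reaction's barrier: 35.7 kcal/mol in electronic energy, 34.2 kcal/mol in free energy; the correction is -1.5 kcal/mol. In the 610 reactions counted for this class the median correction is -1.9 kcal/mol, four in five from -2.9 kcal/mol to -1.1 kcal/mol; here it lies inside that range. Taking 1.9 kcal/mol off the electronic barrier of each of these reactions gave the one in free energy to within 1.0 kcal/mol in at least four cases in five: the margin to keep. For this reaction the median correction gives 33.8 kcal/mol, the computed barrier 34.2 kcal/mol: a gap of 0.4 kcal/mol, inside the margin.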